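Begin with what sits on the reacting atoms in `C[C:5](/[CH:1]=[CH:7]/c1ccco1)=[N+:4]=[N-:8]>>C[C:5]1=[CH:1][C@H:7](c2ccco2)[N:8]=[N:4]1`. C5 carries a methyl group and the diazo unit, with N4 bonded to it and N8 at the end of the chain. C5 is also joined to C1, and C1 is double-bonded to C7, which carries a furan ring. C1 and C7 each bear one hydrogen.

The step drawn here, read from left to right, is a 1,5-electrocyclisation of a vinyldiazo compound to a 3H-pyrazole.

What has to change in the drawing? C7-N8 forms and closes the ring. C1-C5 rises to a double bond, while C7-C1 and C5-N4 each drop to a single bond. N4 and N8 are drawn double-bonded on both sides.

That leaves several things to establish. How far apart are C7 and N8 at the transition state? Do the other bonds shift in the same stretch of the path? Does charge gather on the two closing atoms? And what does the climb cost?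

Take the distance. The optimised structure has a C7-N8 distance of 2.26 Å at the transition state, set beside a C7-N8 distance of 1.50 Å at the product end of the path. A distance alone is a poor measure of bonding, so the bond orders have to be examined too. The bond orders are of Wiberg's kind, in the IAO basis and the charges are IAO charges, at B3LYP-D3(BJ)/def2-SVP. The structure has a bond order of 0.38 for C7-N8 at the transition state, and C7-N8 has made 34% of its change in bond order.

What of the bonds around the closing one? The calculation finds a bond order of 1.50 for C1-C5, a bond order of 1.32 for C7-C1 and a bond order of 1.16 for C5-N4. The nitrogen pair carries a bond order of 2.12 for N4-N8. This is an early transition state, and along the path the bonds change in one stage.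

Now the charges, compared atom by atom. C7 has a charge of -0.18 e on C7 at the reactant end of the path, set beside a charge of -0.20 e on C7 at the transition state. N8 has a charge of -0.13 e on N8 at the reactant end of the path, set beside a charge of -0.10 e on N8 at the transition state.

Only now does the cost come in, and a sceptic needs the convention stated. The setting, unless another is named: electronic energy, ωB97M-V/def2-TZVP//B3LYP-D3(BJ)/def2-SVP, the gas phase, with a barrier measured from the minimum at the reactant end of the path. How high is the barrier, and how much does it hang on the method? In the calculation, keeping the structures of the saddle point and of the minima on both sides as B3LYP-D3(BJ)/def2-SVP gave them, the barrier in electronic energy above the minimum at the reactant end of the path in the gas phase is 21.9 kcal/mol at B3LYP-D3(BJ)/def2-SVP, 20.7 kcal/mol at B3LYP/6-31G(d), 19.9 kcal/mol at B3LYP-D3(BJ)/6-31G(d), 22.2 kcal/mol at PBE0-D3(BJ)/def2-SVP and 22.5 kcal/mol at ωB97M-V/def2-TZVP.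

Does a surrounding medium shift that climb? Going from the gas phase to the SMD (solvation model based on density) continuum model of acetonitrile at B3LYP-D3(BJ)/def2-SVP, in electronic energy, moves the barrier, counted from the minimum at the reactant end of the path, by 0.6 kcal/mol: the two values count as about the same.

Where, then, does the step end? The calculation places the closed ring at a reaction energy of -12.0 kcal/mol at ωB97M-V/def2-TZVP//B3LYP-D3(BJ)/def2-SVP in the gas phase, in electronic energy, between the minima at the two ends of the path.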